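The forecaster could see the structures, the bonds that change, the level and the medium; it could see no number of the calculation. The drawing is `C[N+:6](C)([O-:8])[C:2]1([CH2:7]C#N)CCC1>>C[N:6](C)[OH:8].N#C[CH:7]=[C:2]1CCC1`. The step drawn here, read from left to right, is a Cope elimination.

What does the drawing offer? N6 carries a formal positive charge, two methyl groups and O8, which bears the formal negative charge. N6 is also bonded to C2, a carbon of a four-membered ring. C2 bears C7 as well, and C7 carries the cyano group, one further hydrogen and H7. One bond forms and two break: H7-O8 forms, while H7-C7 and C2-N6 break. C7-C2 rises to a double bond in the drawn product, and the ring of four atoms stays intact.

What should the barrier be? The forecaster reasoned that the cyano group on C7 would make H7 more acidic. It expected the same group to stabilise the negative charge developing on C7. The forecaster argued that departure of the nitrogen group from the fully substituted C2 would loosen the carbon-nitrogen bond and lower the barrier. A trigonal carbon in the four-membered ring should cost something, and that cost should partly offset the gain from conjugation with the cyano group. The forecaster concluded that the barrier would still come out moderately lowered.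

What should the transition state look like? The forecaster pictured C2-N6 clearly stretched beyond a normal single bond. It expected H7-O8 to be close to a finished bond but short of it, since the hydrogen transfer should run ahead. The forecaster reasoned that bond making and bond breaking would stand at a similar stage, with the hydrogen side slightly in front. It concluded that the transition state would be central.

How high is the climb in the calculation? The level is ωB97M-V/def2-TZVP//B3LYP-D3(BJ)/def2-SVP in the gas phase, the energies are given in electronic energy with zero-point energy and a barrier is counted from the minimum at the reactant end of the path, unless something else is named. The calculation gives a 12.2 kcal/mol barrier at ωB97M-V/def2-TZVP//B3LYP-D3(BJ)/def2-SVP in the gas phase, in electronic energy with zero-point energy, above the minimum at the reactant end of the path. The blind forecast of 23.0 kcal/mol for the barrier in electronic energy with zero-point energy above the minimum at the reactant end of the path at ωB97M-V/def2-TZVP//B3LYP-D3(BJ)/def2-SVP in the gas phase lies 10.8 kcal/mol over the calculated value.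

What lies at the far end of the step? The two products come out with a reaction energy of -4.2 kcal/mol at ωB97M-V/def2-TZVP//B3LYP-D3(BJ)/def2-SVP in the gas phase, in electronic energy with zero-point energy, between the minima at the two ends of the path.

What do the distances look like? Start with the oxygen end of the hydrogen transfer. The optimised structure has H7-O8 measuring 1.16 Å at the transition state, on the way to H7-O8 measuring 0.97 Å at the product end of the path. The blind forecast of 1.25 Å for H7-O8 at the transition state is 0.09 Å longer than the calculated value and counts as a hit.

The carbon end of the same transfer starts with H7-C7 measuring 1.11 Å at the reactant end of the path and arrives at H7-C7 measuring 1.49 Å at the transition state.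

That leaves the carbon-nitrogen bond. The path begins with C2-N6 measuring 1.55 Å at the reactant end of the path and arrives at C2-N6 measuring 1.71 Å at the transition state. The forecast of 2.05 Å for C2-N6 is 0.34 Å longer than the calculated value.

Now the bonds themselves, apart from their distances. By bond order is meant the Wiberg bond order in the IAO basis, by charge the IAO charge, at B3LYP-D3(BJ)/def2-SVP. The calculation finds a bond order of 0.50 for H7-O8 at the transition state, a bond order of 0.36 for H7-C7 and a bond order of 0.69 for C2-N6. Beside them stands a bond order of 1.10 for C7-C2. The bond order of C2-N6 at the transition state, 0.69, is larger than that of H7-C7, 0.36.

How far has each bond come, and where does that leave the transition state? The path has a single stage. Along the path H7-C7 and H7-O8 change together, and along the path C2-N6 lags behind H7-C7. H7-O8 stands at 58% of its change in bond order at the transition state, and H7-C7 stands at 59% of its change in bond order. C2-N6 stands at 21% of its change in bond order. The hydrogen side is thus further in front of C2-N6 than the forecaster expected. On average the three forming and breaking bonds stand at 46% of their change in bond order. The same structure has a synchronicity of 0.73 at the transition state. The blind forecast that the transition state would be central holds: the transition state is central.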